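Student: How high does the barrier come out when the aminooxy oxygen moves across this hydroxyacrylate ester, and what does the transition state look like?

Tutor: Let us begin where somebody with only the drawings would begin. On seeing `[CH2:3]=[C:7](O)[C:8](=[O:6])[O:2]N` beside `N[O:2][CH2:3][C:7](O)=[C:8]=[O:6]`, the forecaster thought of an oxygen shifting from one end of a three-carbon unit to the other. The forecaster pictured the oxygen sliding over an allyl-like carbon framework inside a ring of four atoms. It reasoned that the orbital overlap in such a small ring would be poor, so the barrier should be high. The forecaster judged that the hydroxyl group on C7 would help a little by lending some charge-separated character to the transition state. It thought that the amino group on O2 would make the aminooxy unit a reasonable leaving group. With these helps counted in, a definite figure for the barrier was guessed.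

For the look of the transition state, the forecaster argued from the energy balance. It reasoned that trading an ester for a ketene and an ether should cost energy, so the transition state would be late. On the same grounds the forecaster expected the breaking bond to be stretched beyond the forming one, and both partial bonds were guessed at roughly equal, long distances.

Now let me read the structures with you, in labels, through `N[O:2][C:8](=[O:6])[C:7](O)=[CH2:3]>>N[O:2][CH2:3][C:7](O)=[C:8]=[O:6]`. O2 carries the amino group and is bonded to the acyl carbon C8, which also holds the carbonyl oxygen O6. C8 is joined to C7, the carbon with the hydroxyl group, and C7 is doubly bonded to the methylene carbon C3. In the step C3-O2 forms and C8-O2 breaks. C7-C3 drops to a single bond, and C8-C7 rises to a double bond, so C7, C8 and O6 end as a cumulated chain. The reacting atoms O2, C8, C7 and C3 make up the ring of four.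

What does the calculation give for the geometry? The ester bond starts with a C8-O2 distance of 1.33 Å at the reactant end of the path. The saddle point shows 1.82 Å for C3-O2 and 1.68 Å for C8-O2 at the transition state. So the guess that the breaking bond would be stretched beyond the forming one does not hold. The new bond then settles at a C3-O2 distance of 1.41 Å at the product end of the path.

To ask how far the bonds have changed we need a convention: the charges are IAO charges and the bond orders are of Wiberg's kind, in the IAO basis, at B3LYP-D3(BJ)/def2-SVP. The calculation gives a C3-O2 bond order of 0.55 at the transition state and a C8-O2 bond order of 0.57. Around the rest of the ring it gives a C7-C3 bond order of 1.22 and a C8-C7 bond order of 1.36, and for the carbonyl a C8-O6 bond order of 1.80. As a measure of position, on average the two forming and breaking bonds stand at 52% of their change in bond order. As for the sequence, along the path C3-O2 and C8-O2 change together, and the path has a single stage. The calculation also gives a synchronicity of 0.94 at the transition state.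

The charges speak to the question of charge separation. The migrating oxygen is found as O2 with a charge of -0.23 e at the reactant end of the path and as O2 with a charge of -0.25 e at the transition state. The methylene carbon is found as C3 with a charge of -0.33 e at the reactant end of the path and as C3 with a charge of -0.06 e at the transition state.

Now the energies, and a convention again: energies are given in electronic energy at ωB97M-V/def2-TZVP//B3LYP-D3(BJ)/def2-SVP in the gas phase, unless something else is named, and a barrier is counted from the minimum at the reactant end of the path. For the climb, the calculation gives a barrier of 75.1 kcal/mol in electronic energy above the minimum at the reactant end of the path at ωB97M-V/def2-TZVP//B3LYP-D3(BJ)/def2-SVP in the gas phase. How much does that depend on the functional? According to the calculation, on this one geometry the barrier in electronic energy above the minimum at the reactant end of the path in the gas phase comes to 72.7 kcal/mol at B3LYP-D3(BJ)/def2-SVP, 77.7 kcal/mol at M06-2X/def2-TZVP and 75.1 kcal/mol at ωB97M-V/def2-TZVP. For the balance between the two ends it gives a reaction energy of 39.6 kcal/mol in electronic energy between the minima at the two ends of the path at ωB97M-V/def2-TZVP//B3LYP-D3(BJ)/def2-SVP in the gas phase.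

That leaves the guesses, one by one. On the forming bond: the blind forecast of 1.95 Å for C3-O2 at the transition state came out 0.13 Å too long, which counts as a hit. On the breaking bond: the forecast of 2.05 Å for C8-O2 came out 0.37 Å too long. On the place of the saddle point along the path: the blind forecast that the transition state would be late does not hold: the transition state is central. On the height of the climb: the blind forecast of 48.0 kcal/mol for the barrier in electronic energy above the minimum at the reactant end of the path at ωB97M-V/def2-TZVP//B3LYP-D3(BJ)/def2-SVP in the gas phase came out 27.1 kcal/mol too low.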